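What sits on the reacting atoms? In `CC(=O)N(C)[CH:7]=[CH2:5]` the alkene carbon C7 bears a nitrogen that also carries a methyl group and an acetyl group, while C5 is a bare methylene end. In `[CH:1]#[N+:8][CH2-:4]` the positively charged N8 is triply bonded to C1, which bears one hydrogen, and singly bonded to C4, a methylene end with a formal negative charge. The two partners join to `CC(=O)N(C)[C@@H:7]1[CH2:4][N:8]=[CH:1][CH2:5]1`. C1-C5 and C4-C7 form, C1-N8 drops to a double bond, and C5-C7 drops to a single bond. The product holds a five-membered ring.

As drawn, from left to right, this step is a 1,3-dipolar cycloaddition of a nitrile ylide to an alkene.

What might the structures alone say about the barrier? The forecaster reasoned that C4 should be strongly nucleophilic and that the dipole's occupied frontier orbital should lie very high. It thought the amide nitrogen would push electron density onto C5. The forecaster judged that the acetyl group would temper this push. It expected some cost from the amide group on C7. The forecaster concluded that the dipole's reactivity should outweigh that cost and an electronic mismatch.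

What might they say about the energy released? The forecaster reasoned that two pi bonds would become two sigma bonds. It argued that the high-energy dipole would be consumed and that the new ring would cost little.

How high is the barrier, then? From here on, unless the sentence names something else, read every energy as electronic energy at ωB97M-V/def2-TZVP on geometries from B3LYP-D3(BJ)/def2-SVP in the gas phase and every barrier as measured from the separated molecules. The calculation arrives at a 10.9 kcal/mol barrier above the separated molecules, in electronic energy at ωB97M-V/def2-TZVP//B3LYP-D3(BJ)/def2-SVP in the gas phase. The blind forecast of 9.0 kcal/mol for the barrier in electronic energy above the separated molecules at ωB97M-V/def2-TZVP//B3LYP-D3(BJ)/def2-SVP in the gas phase turned out 1.9 kcal/mol too low, which counts as a hit.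

What do the other kinds of energy make of the same saddle point? Zero-point energy comes first, with a 12.1 kcal/mol barrier above the separated molecules, in electronic energy with zero-point energy at ωB97M-V/def2-TZVP//B3LYP-D3(BJ)/def2-SVP in the gas phase.

The enthalpy of activation is the heat content of the saddle point minus that of the reactants, where heat content means electronic energy plus zero-point and thermal energy plus the pressure-volume term. Enthalpy yields an 11.5 kcal/mol barrier above the separated molecules, in enthalpy at ωB97M-V/def2-TZVP//B3LYP-D3(BJ)/def2-SVP in the gas phase.

Free energy comes to a 23.7 kcal/mol barrier above the separated molecules, in free energy (harmonic, 1 atm) at ωB97M-V/def2-TZVP//B3LYP-D3(BJ)/def2-SVP in the gas phase. The treatment of the low modes turns this into a 24.3 kcal/mol barrier above the separated molecules, in free energy (low modes after Grimme, 1 atm) at ωB97M-V/def2-TZVP//B3LYP-D3(BJ)/def2-SVP in the gas phase.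

What remains is the standard state. Moving the harmonic value to the other standard state leaves a 21.8 kcal/mol barrier above the separated molecules, in free energy (harmonic, 1 M) at ωB97M-V/def2-TZVP//B3LYP-D3(BJ)/def2-SVP in the gas phase. The low-mode value becomes a 22.4 kcal/mol barrier above the separated molecules, in free energy (low modes after Grimme, 1 M) at ωB97M-V/def2-TZVP//B3LYP-D3(BJ)/def2-SVP in the gas phase.

Where does the step lead? The path ends with a reaction energy of -66.9 kcal/mol between the minima at the two ends of the path, in electronic energy at ωB97M-V/def2-TZVP//B3LYP-D3(BJ)/def2-SVP in the gas phase. The geometry level has a reaction energy of -58.3 kcal/mol between the minima at the two ends of the path, in electronic energy at B3LYP-D3(BJ)/def2-SVP in the gas phase. The calculation also holds a reaction energy of -71.5 kcal/mol between the separate, relaxed molecules of the two sides, in electronic energy at ωB97M-V/def2-TZVP//B3LYP-D3(BJ)/def2-SVP in the gas phase. The blind forecast of -65.0 kcal/mol for the reaction energy in electronic energy between the separate, relaxed molecules of the two sides at ωB97M-V/def2-TZVP//B3LYP-D3(BJ)/def2-SVP in the gas phase turned out 6.5 kcal/mol too high.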